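In the seven-membered ring of `COC[C:2]1=[CH:8][CH2:10][S:3](=O)(=O)[CH2:4][CH:5]=[CH:9]1`, S3 carries two oxygen atoms and stands between the methylene carbons C4 and C10. Each methylene carbon has a ring double bond next to it: C10 is bonded to C8, which is double-bonded to C2, and C4 is bonded to C5, which is double-bonded to C9. The methoxymethyl group sits on C2, and a single bond joins C2 to C9.

The step as drawn is `COC[C:2]1=[CH:8][CH2:10][S:3](=O)(=O)[CH2:4][CH:5]=[CH:9]1>>COC/[C:2]([CH:8]=[CH2:10])=[CH:9]/[CH:5]=[CH2:4].O=[S:3]=O`. As drawn, from left to right, this step is a cheletropic loss of sulfur dioxide from a 2,7-dihydrothiepine 1,1-dioxide to a hexa-1,3,5-triene whose middle double bond is cis along the chain.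

Both bonds from sulfur to the ring carbons are lost: C10-S3 breaks and C4-S3 breaks. In the carbon chain that remains, C10-C8, C2-C9 and C5-C4 each rise to a double bond, while C8-C2 and C9-C5 each drop to a single bond. How high is the saddle point between these structures? Does its height stay one number when the kind of energy or the level of theory changes?

Unless something else is named, an energy here is an electronic energy at ωB97M-V/def2-TZVP on geometries from B3LYP-D3(BJ)/def2-SVP in the gas phase, and a barrier is counted from the reactant at its lowest located minimum. For this step the calculation finds a 38.2 kcal/mol barrier in electronic energy above the reactant at its lowest located minimum at ωB97M-V/def2-TZVP//B3LYP-D3(BJ)/def2-SVP in the gas phase. Next in the sequence of energies stands a 35.3 kcal/mol barrier in electronic energy with zero-point energy above the reactant at its lowest located minimum at ωB97M-V/def2-TZVP//B3LYP-D3(BJ)/def2-SVP in the gas phase. Then comes a 36.0 kcal/mol barrier in enthalpy above the reactant at its lowest located minimum at ωB97M-V/def2-TZVP//B3LYP-D3(BJ)/def2-SVP in the gas phase. The same saddle point also has a 33.8 kcal/mol barrier in free energy (harmonic, 1 atm) above the reactant at its lowest located minimum at ωB97M-V/def2-TZVP//B3LYP-D3(BJ)/def2-SVP in the gas phase.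

The treatment of low modes after Grimme places the entropy of each vibration between that of a harmonic oscillator and that of a free rotor, the softer the vibration the closer to the rotor, and it leaves zero-point energy and enthalpy harmonic. Applied to this step, it gives a 34.2 kcal/mol barrier in free energy (low modes after Grimme, 1 atm) above the reactant at its lowest located minimum at ωB97M-V/def2-TZVP//B3LYP-D3(BJ)/def2-SVP in the gas phase. A change of standard state brings a 33.8 kcal/mol barrier in free energy (harmonic, 1 M) above the reactant at its lowest located minimum at ωB97M-V/def2-TZVP//B3LYP-D3(BJ)/def2-SVP in the gas phase. Beside it stands a 34.2 kcal/mol barrier in free energy (low modes after Grimme, 1 M) above the reactant at its lowest located minimum at ωB97M-V/def2-TZVP//B3LYP-D3(BJ)/def2-SVP in the gas phase.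

What happens when the geometries stay and the level of theory changes? The barrier in electronic energy above the reactant at its lowest located minimum in the gas phase, always with the saddle point and the minima on both sides as optimised at B3LYP-D3(BJ)/def2-SVP, comes to 21.2 kcal/mol at B3LYP-D3(BJ)/def2-SVP, 33.1 kcal/mol at M06-2X/6-31G(d), 29.6 kcal/mol at PBE0-D3(BJ)/def2-SVP, 34.9 kcal/mol at PBE0-D3(BJ)/def2-TZVP and 38.2 kcal/mol at ωB97M-V/def2-TZVP. Against the geometry's own level, going from B3LYP-D3(BJ)/def2-SVP to M06-2X/6-31G(d)//B3LYP-D3(BJ)/def2-SVP, in electronic energy in the gas phase, raises the barrier, counted from the reactant at its lowest located minimum, by 11.9 kcal/mol. In the same comparison, going from B3LYP-D3(BJ)/def2-SVP to PBE0-D3(BJ)/def2-SVP//B3LYP-D3(BJ)/def2-SVP, in electronic energy in the gas phase, raises the barrier, counted from the reactant at its lowest located minimum, by 8.4 kcal/mol. Likewise, going from B3LYP-D3(BJ)/def2-SVP to PBE0-D3(BJ)/def2-TZVP//B3LYP-D3(BJ)/def2-SVP, in electronic energy in the gas phase, raises the barrier, counted from the reactant at its lowest located minimum, by 13.7 kcal/mol.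

The path has a reaction energy in electronic energy between the minima at the two ends of the path at B3LYP-D3(BJ)/def2-SVP in the gas phase that comes to 13.3 kcal/mol. It also has a reaction energy in electronic energy between the minima at the two ends of the path at ωB97M-V/def2-TZVP//B3LYP-D3(BJ)/def2-SVP in the gas phase that comes to 24.0 kcal/mol.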